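The methoxycarbonyl member is drawn as `COC(=O)[CH:6]=[N+:4]=[N-:9].C[C:2]#[CH:7]>>COC(=O)[C@H:6]1[N:4]=[N:9][C:2](C)=[CH:7]1`, and the trimethylsilyl member as `C[Si](C)(C)[CH:6]=[N+:4]=[N-:9].C[C:2]#[CH:7]>>C[Si](C)(C)[C@@H:6]1[N:4]=[N:9][C:2](C)=[CH:7]1`. Taken from left to right as drawn, each of the two reactions is a 1,3-dipolar cycloaddition of a diazo compound to an alkyne.

Both reactions share the same alkyne partner, in which C2 carries a methyl group and C7 a hydrogen, and the same diazo chain, which runs from C6 through N4 to N9. Each left-hand side holds these as two separate molecules, with a formal positive charge on N4 and a formal negative charge on N9. Each right-hand side holds one neutral molecule, a ring of five atoms: C6, N4, N9, C2 and C7. Two new bonds appear on the right-hand side, C6-C7 and N9-C2. No connection between two atoms is gone from the drawing. Instead, C6-N4 drops to a single bond, and C7-C2, drawn triple on the left-hand side, is drawn double on the right-hand side. The one group that is changed is the substituent on C6: a methoxycarbonyl group, attached through its carbonyl carbon, in the methoxycarbonyl member, and a trimethylsilyl group, attached through its silicon, in the trimethylsilyl member. On each side of both reactions, this group sits directly on C6, an atom whose bonds change; on the right-hand side, C6 is a ring carbon bonded to N4 and C7.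

Reaction energies are ranked with their signs, the more negative being the lower, and not ranked at 1.0 kcal/mol or less apart; the four numbers rest on the structures optimised at B3LYP-D3(BJ)/def2-SVP; a reaction energy is, for both members, the difference between the separate, relaxed molecules of the two sides, left-hand side subtracted from right-hand side; the reaction energies compared are electronic ones, for the gas phase. The methoxycarbonyl member has a reaction energy of -45.2 kcal/mol at B3LYP-D3(BJ)/def2-SVP, the trimethylsilyl member one of -55.2 kcal/mol: a difference of 10.0 kcal/mol, and the trimethylsilyl member lies lower. The methoxycarbonyl member's reaction energy at ωB97M-V/def2-TZVP amounts to -47.9 kcal/mol, the trimethylsilyl member's to -56.6 kcal/mol: a difference of 8.7 kcal/mol, and the trimethylsilyl member lies lower. The difference, the trimethylsilyl member's reaction energy less the methoxycarbonyl member's, is what a formal exchange would cost or give: the trimethylsilyl member's reaction forwards together with the methoxycarbonyl member's backwards. As the level changes, the methoxycarbonyl member's reaction energy shifts by -2.7 kcal/mol, the trimethylsilyl member's by -1.4 kcal/mol: the difference goes from -10.0 kcal/mol to -8.7 kcal/mol, a change of 1.3 kcal/mol. Within the class (566 counted pairs from 491 reactions), a pair's difference changes by a median of 0.5 kcal/mol, against 2.5 kcal/mol for a reaction energy alone, both as sizes; in eight pairs out of ten the change is 1.4 kcal/mol or less; a lower member can be named at B3LYP-D3(BJ)/def2-SVP in 448 pairs: at ωB97M-V/def2-TZVP the same member is lower in 405, the other in 11, and the call is too close in 32; this pair is one of the pairs counted for the class. For one more pair from the class, take the difference as it stands at B3LYP-D3(BJ)/def2-SVP and use that value at ωB97M-V/def2-TZVP: eight pairs out of ten stay within 1.4 kcal/mol; in 405 of the 448 ranked pairs the lower member stays the same; one reaction energy alone shifts by 2.5 kcal/mol in the median, at least double the 0.5 kcal/mol of a difference; agreement between the two settings is counted; the accuracy of either level is a separate matter. Held against that rule, this pair's difference changes by 1.3 kcal/mol, within the rule's 1.4 kcal/mol; and the trimethylsilyl member keeps the lower reaction energy from B3LYP-D3(BJ)/def2-SVP to ωB97M-V/def2-TZVP.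

How often such an estimate holds was counted on some computed cases of the class; for further cases it may hold less often.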